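`C[CH:6]=[CH2:7].CO[CH:8](C)/[N:5]=[N:2]/C`

The ring in which the bonds change counts six atoms at the saddle point, C8, H8, C7, C6, N2 and N5, and the reaction as drawn shows where they come from: `C[CH:6]=[CH2:7].CO[CH:8](C)/[N:5]=[N:2]/C>>CO/[C:8](C)=[N:5]\[N:2](C)[CH:6](C)[CH3:7]`. On the left stand two molecules. One is a three-carbon alkene with its double bond between C6 and C7, and C7 is the methylene end. The other holds a nitrogen-nitrogen double bond, N2-N5; N2 carries a methyl group, and N5 is attached to C8, a carbon that bears a methyl group, a methoxy group and the hydrogen H8.

Read across the arrow, H8 has moved from C8 to C7, and C6 is now attached to N2. C7-H8 forms, C6-N2 forms and C8-H8 breaks. C8-N5 rises to a double bond, while N2-N5 and C6-C7 each drop to a single bond. The methoxy group stays on C8, and N2 ends up with its methyl group and a branched three-carbon group.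

The geometries of this step come from B3LYP-D3(BJ)/def2-SVP: the saddle point and the minima on both sides were optimised there, and every other level is a single point on those geometries. Two questions are open. How high is the barrier at the level of the geometry? How far does the number differ at other levels on the same structures?

Unless something else is named, an energy here is an electronic energy at B3LYP-D3(BJ)/def2-SVP in the gas phase, and a barrier is counted from the separated molecules. Reaching the saddle point takes a 23.6 kcal/mol barrier in electronic energy above the separated molecules at B3LYP-D3(BJ)/def2-SVP in the gas phase.

The next level shares its basis set with the geometry's own, and the calculation arrives at a 32.2 kcal/mol barrier in electronic energy above the separated molecules at B3LYP/def2-SVP//B3LYP-D3(BJ)/def2-SVP in the gas phase. Set against B3LYP-D3(BJ)/def2-SVP, B3LYP/def2-SVP//B3LYP-D3(BJ)/def2-SVP raises the barrier, counted from the separated molecules, by 8.6 kcal/mol, both in electronic energy in the gas phase.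

Two further levels differ from the geometry's own in both functional and basis set. The first of them brings a 33.0 kcal/mol barrier in electronic energy above the separated molecules at M06-2X/def2-TZVP//B3LYP-D3(BJ)/def2-SVP in the gas phase. Set against B3LYP-D3(BJ)/def2-SVP, M06-2X/def2-TZVP//B3LYP-D3(BJ)/def2-SVP raises the barrier, counted from the separated molecules, by 9.3 kcal/mol, both in electronic energy in the gas phase. The second brings a 33.8 kcal/mol barrier in electronic energy above the separated molecules at ωB97M-V/def2-TZVP//B3LYP-D3(BJ)/def2-SVP in the gas phase. Set against B3LYP-D3(BJ)/def2-SVP, ωB97M-V/def2-TZVP//B3LYP-D3(BJ)/def2-SVP raises the barrier, counted from the separated molecules, by 10.2 kcal/mol, both in electronic energy in the gas phase.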